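The structure is `CCCc1nc2c(n1Cc1cc[c:1](-[c:2]3[cH:4]cc[cH:10][c:11]3-[c:9]3[n:7]([CH3:5])nn[n:8]3)[cH:6]c1)CCCCC2=O`. Begin at the far end, with the propyl chain. It sits on the carbon between the two nitrogens of an imidazole ring, and that ring is fused to a seven-membered ring holding a ketone. One imidazole nitrogen carries a methylene link to a benzene ring, and the carbon opposite that link is C1. C1 is bonded to C2 of a second benzene ring. Next to C2 in this ring stands C11, which carries C9 of a tetrazole ring, and the bond C11-C9 is the moving part. Both geometries and energies were obtained with OrbMol v2, a neural network potential. The tetrazole ring is the group that travels here, with the second benzene ring as its partner. What happens here is the passage of two linked aromatic rings through a common plane. Around C11-C9, N7 bears a methyl group, N8 is bare, C2 bears an aryl ring and C10 bears a hydrogen.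

The drawing leaves several questions open. Which neighbours of C11 and C9 meet as the tetrazole ring goes through the plane? How far does the twist travel, and how tight are the contacts on each side? Does the axis itself respond, and does any other bond join the motion? How high is the saddle point, and where does the step end?

At the transition state C2 faces N8 and C10 faces N7. At the start the twist about C11-C9 is about 55°, at the transition state 1°, at the end about 65°. The dihedral angle C2-C11-C9-N7 measures 179° in the transition structure. Where C2 passes N8, the nearest approach is C1···N8 at 2.75 Å. Where C10 passes N7, H10···H5 closes to 2.12 Å in the transition state. C11-C9 passes from 1.47 Å through 1.48 Å at the transition state to 1.47 Å. C1-C2 turns as well on the way. Energies come next, and they rest on a trained model. The potential stands in for ωB97M-V in def2-TZVPD. The answer to the last question needs one reference point. Energies are gas-phase electronic energy, counted from the starting form, unless noted. The passage runs through a saddle point 8.2 kcal/mol above the start in electronic energy and takes 8.8 kcal/mol as the free energy of activation at 298 K (low modes treated after Grimme). A single starting conformer lies behind the barrier. The step ends 2.4 kcal/mol above its start in electronic energy. In free energy at 298 K, end minus start is 1.4 kcal/mol. The end form faces a barrier of 5.8 kcal/mol in electronic energy for the way back. One limit on this answer remains to be stated. Only this passage was computed, not the one that brings C2 past N7.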